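`C[S@:10](=[O:3])[C:1](C)(CCC1CC1)[CH3:2]`

In the sulfoxide `C[S@@:10](=[O:3])[C:1](C)(C)[CH2:5]CC1CC1`, the sulfur S10 carries the oxygen O3 and a methyl group, and its third neighbour is C1, a carbon with no hydrogen of its own. C1 bears two methyl groups and a chain. The chain begins at the methylene carbon C5, continues through a second methylene group and ends in a cyclopropane ring. The hydrogen-bearing neighbours of C1 are thus of two kinds: the methyl carbons, of which one is labelled C2, and the methylene carbon C5.

The fork lies in that choice. On the methylene hydrogen path, `C[S@@:10](=[O:3])[C:1](C)(C)[CH2:5]CC1CC1>>C[S:10][OH:3].C[C:1](C)=[CH:5]CC1CC1`, H5-O3 forms while H5-C5 and C1-S10 break, S10-O3 drops to a single bond, and C5-C1 rises to a double bond in the alkene `CC(C)=CCC1CC1`. On the methyl hydrogen path, `C[S@:10](=[O:3])[C:1](C)(CCC1CC1)[CH3:2]>>C[S:10][OH:3].C[C:1](CCC1CC1)=[CH2:2]`, H2-O3 forms while H2-C2 and C1-S10 break, S10-O3 drops to a single bond, and C2-C1 rises to a double bond in the alkene `C=C(C)CCC1CC1`. The sulfoxides drawn for these paths are mirror images, and either enantiomer can take either path. Both paths release `C[S:10][OH:3]`, which holds S10, O3, the methyl group of the sulfur and the transferred hydrogen.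

From the structures one would expect two influences to pull against each other. The forecaster reasoned that the secondary position of C5 and the trisubstituted alkene should help the methylene hydrogen path. It argued that the chain on C5 would have to lie alongside a methyl group on C1 and the sulfinyl group in the cyclic transition state. It reasoned that a methyl carbon carrying only hydrogens should meet no such penalty. It judged that this penalty would outweigh the gain from the substituted alkene, since the transition state should come early. The forecaster expected that the methyl hydrogen path would have the lower barrier.

Energies enter here: unless something else is named, barriers are counted from the reactant at its lowest located minimum and given in electronic energy, in the gas phase, at ωB97M-V/def2-TZVP//B3LYP-D3(BJ)/def2-SVP. On the two barriers, the blind forecast that the methyl hydrogen path would have the lower barrier does not hold: the barrier in electronic energy above the reactant at its lowest located minimum at ωB97M-V/def2-TZVP//B3LYP-D3(BJ)/def2-SVP in the gas phase on the methylene hydrogen path, 34.9 kcal/mol, and that on the methyl hydrogen path, 34.4 kcal/mol, are about the same. The barrier in electronic energy above the reactant at its lowest located minimum at ωB97M-V/def2-TZVP//B3LYP-D3(BJ)/def2-SVP in the gas phase of the methyl hydrogen path and that of the methylene hydrogen path lie 0.5 kcal/mol apart, which counts as about the same. On these numbers, the methyl hydrogen path and the methylene hydrogen path lie too close to name a winner.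

The remaining question is how the two transition states are built. For this comparison, the bond orders are of Wiberg's kind, in the IAO basis and the charges are IAO charges, at B3LYP-D3(BJ)/def2-SVP. The transition state is central in both paths. Within the transferring unit, H5-C5 and H5-O3 are about equally far along at the transition state of the methylene hydrogen path, and at the transition state of the methyl hydrogen path, H2-C2 and H2-O3 are about equally far along. The two paths are about the same in the mean share of their change in bond order that the three forming and breaking bonds have made, the charge on C1, the charge on S10, the charge on O3 and the synchronicity, all at the transition state.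

The charges on the transferred hydrogen and on the carbon that hands it over set the two structures side by side. The calculation places 0.23 e on H5 at the transition state of the methylene hydrogen path and -0.28 e on C5. The corresponding atoms of the other structure carry 0.23 e on H2 at the transition state of the methyl hydrogen path and -0.44 e on C2.

Beyond the transition states, the methylene hydrogen path comes to a reaction energy on the methylene hydrogen path of 17.7 kcal/mol in electronic energy between the separate, relaxed molecules of the two sides at ωB97M-V/def2-TZVP//B3LYP-D3(BJ)/def2-SVP in the gas phase. The methyl hydrogen path shows a reaction energy on the methyl hydrogen path of 18.7 kcal/mol in electronic energy between the separate, relaxed molecules of the two sides at ωB97M-V/def2-TZVP//B3LYP-D3(BJ)/def2-SVP in the gas phase. Finally, the barrier in electronic energy above the reactant at its lowest located minimum at B3LYP-D3(BJ)/def2-SVP in the gas phase on the methylene hydrogen path, 21.1 kcal/mol, and that on the methyl hydrogen path, 21.8 kcal/mol, are about the same.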